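A: Which bonds have to be made and broken in `CC(=O)[C@H:5]([O:2][C:4](C)=[O:9])[CH2:3]c1ccccc1>>C[C:4]([OH:9])=[O:2].CC(=O)/[CH:5]=[CH:3]\c1ccccc1`, and what stands on each side of the arrow?

B: The bond to make is H3-O9, and the bonds to break are H3-C3 and C5-O2. The step drawn here, read from left to right, is an ester pyrolysis (syn elimination of an acid from a carboxylic or carbonic ester). The reactant, `C[C:4](=[O:9])[O:2][C@H:5]([CH2:3]c1ccccc1)C(C)=O`, is an acetate ester. Its ester oxygen O2 links C5 to the acyl carbon C4, which also carries a methyl group and the carbonyl oxygen O9. C5 is drawn as a stereocentre and bears one hydrogen, an acetyl group, O2 and C3. C3 is a methylene carbon with two hydrogens, one of them H3, and a phenyl ring.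

The product side holds two molecules. One is acetic acid, `C[C:4](=[O:2])[OH:9]`. H3 passes from C3 to O9, O2-C4 rises to a double bond and C4-O9 drops to a single bond, which leaves O2 as the carbonyl oxygen of the acid and O9 as its hydroxyl oxygen. The other molecule is an enone, `CC(=O)/[CH:5]=[CH:3]\c1ccccc1`, in which C3-C5 rises to a double bond. C3 now carries one hydrogen and the phenyl ring, and C5 carries one hydrogen and the acetyl group. The drawing places the phenyl ring and the acetyl group cis to each other across C3-C5, and C5 is no longer a stereocentre. At the transition state the atoms H3, O9, C4, O2, C5 and C3 form a ring of six atoms.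

All energies are electronic energies in the gas phase; each reaction energy is taken between the separate, relaxed molecules of the two sides; the geometries come from B3LYP-D3(BJ)/def2-SVP and stay the same at both levels. At B3LYP/def2-SVP this step's reaction energy is 10.6 kcal/mol; at B3LYP-D3(BJ)/def2-SVP it is 17.9 kcal/mol; that is a shift of +7.3 kcal/mol. For this class (220 counted steps), the median shift is +4.8 kcal/mol and eight of ten fall between +3.9 kcal/mol and +6.5 kcal/mol; among those counted, this step lies over that span. As to a further step of the class, the class's rule gives that step's reaction energy at B3LYP-D3(BJ)/def2-SVP as the one at B3LYP/def2-SVP plus 4.8 kcal/mol, give or take 1.7 kcal/mol (how far that span reaches from its median); the margin tells how well the one level can stand in for the other in this class, not how accurate either is. Applied to this step, the rule turns 10.6 kcal/mol into 15.4 kcal/mol (plus 4.8 kcal/mol); the value computed at B3LYP-D3(BJ)/def2-SVP is 17.9 kcal/mol, a gap of 2.5 kcal/mol, outside the margin.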